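Both paths start from one structure, `O=[N+]([O-])c1ccc([C@@:3]2(C(F)(F)F)[CH2:7][C:2](=O)[O:4]2)cc1`, a lactone with a four-membered ring. The ring runs through C3, C7, C2 and O4 and closes back on C3. C3 carries the trifluoromethyl group and the nitrophenyl group, C7 is a methylene carbon, C2 is the carbonyl carbon and O4 is the ring oxygen. The carbonyl oxygen on C2 stays in place on both paths. Each path takes the ring apart by breaking two opposite ring bonds, and each ends in two separate molecules. The paths differ in which opposite pair goes.

The first path is the loss of carbon dioxide, `O=[N+]([O-])c1ccc([C@@:3]2(C(F)(F)F)[CH2:7][C:2](=O)[O:4]2)cc1>>O=[C:2]=[O:4].O=[N+]([O-])c1ccc([C:3](C(F)(F)F)=[CH2:7])cc1`. C7-C2 and C3-O4 break, C7-C3 rises to a double bond and O4-C2 rises to a double bond. O4 leaves with C2, and C7 stays on C3. The products are carbon dioxide, `O=C=O`, and the alkene `C=C(c1ccc([N+](=O)[O-])cc1)C(F)(F)F`.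

The second path is the loss of a ketene, `O=[N+]([O-])c1ccc([C@@:3]2(C(F)(F)F)[CH2:7][C:2](=O)[O:4]2)cc1>>O=[C:2]=[CH2:7].O=[N+]([O-])c1ccc([C:3](C(F)(F)F)=[O:4])cc1`. C7-C3 and O4-C2 break, C7-C2 rises to a double bond and C3-O4 rises to a double bond. C7 leaves with C2, and O4 stays on C3. The products are the ketene `C=C=O` and the ketone `O=C(c1ccc([N+](=O)[O-])cc1)C(F)(F)F`. The bonds that one path breaks are the bonds that the other turns into double bonds.

Three questions stand open. How far has each breaking bond come at its transition state? How high is each barrier? What separates the two saddle points?

For the progress of the bonds, the bond orders are of Wiberg's kind, in the IAO basis, at B3LYP-D3(BJ)/def2-SVP. On the way to carbon dioxide, the optimised saddle point has C7-C2 at 1.75 Å and C3-O4 at 2.20 Å at the transition state of the loss of carbon dioxide path. Along these two bonds, C7-C2 has covered 37% of the way to its product bond order, and C3-O4 has covered 81% of the way to its product bond order. On the way to the ketene, the computed saddle point has C7-C3 at 2.12 Å and O4-C2 at 1.92 Å at the transition state of the loss of a ketene path. For this pair, C7-C3 has covered 60% of the way to its product bond order, and O4-C2 has covered 67% of the way to its product bond order.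

Now the heights of the two saddle points. Barriers are counted from the reactant at its lowest located minimum; unless something else is named they are given in electronic energy, in the gas phase, at ωB97M-V/def2-TZVP//B3LYP-D3(BJ)/def2-SVP. In the calculation, from the loss of a ketene path to the loss of carbon dioxide path the barrier in electronic energy above the reactant at its lowest located minimum at ωB97M-V/def2-TZVP//B3LYP-D3(BJ)/def2-SVP in the gas phase goes down by 10.0 kcal/mol, from 57.5 kcal/mol to 47.5 kcal/mol. The loss of carbon dioxide path is favoured over the loss of a ketene path, of the paths computed.

Where does each saddle point stand on its own path? The transition state of the loss of carbon dioxide path is central, while the transition state of the loss of a ketene path is late. Which of the two breaking bonds has come further on the carbon dioxide path? At the transition state of the loss of carbon dioxide path, C3-O4 is further along than C7-C2. And what of the separated products on each side? The reaction energy in electronic energy between the separate, relaxed molecules of the two sides at ωB97M-V/def2-TZVP//B3LYP-D3(BJ)/def2-SVP in the gas phase on the loss of carbon dioxide path, -9.8 kcal/mol, is lower than that on the loss of a ketene path, 32.9 kcal/mol. The geometry's own level gives a second pair of barriers: the barrier in electronic energy above the reactant at its lowest located minimum at B3LYP-D3(BJ)/def2-SVP in the gas phase on the loss of a ketene path, 53.1 kcal/mol, is higher than that on the loss of carbon dioxide path, 39.8 kcal/mol.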